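In `C/[CH:3]=[CH:5]/[CH2:9][CH2:6]/[CH:8]=[CH:4]/C(N)=O`, a methyl group is attached to C3 and a primary amide group, bonded through its carbonyl carbon, is attached to C4. Each of these two carbons is one end of a carbon-carbon double bond and carries one hydrogen besides its substituent. C3 is double-bonded to C5, C4 is double-bonded to C8, and both double bonds are drawn trans. C5 and C8 each carry one hydrogen and no other substituent. They are linked through two methylene groups, C9 and C6, and C9-C6 is the central bond of the chain. The six carbons C3, C5, C9, C6, C8 and C4 thus form an unbranched, open run, with the methyl group and the amide group attached at its two ends.

The reaction `C/[CH:3]=[CH:5]/[CH2:9][CH2:6]/[CH:8]=[CH:4]/C(N)=O>>C[C@@H:3]([CH:5]=[CH2:9])[C@H:4](C(N)=O)[CH:8]=[CH2:6]` joins the two ends of that run: the new bond C3-C4 forms, and C9-C6 breaks. C5-C9 rises to a double bond, and C6-C8 rises to a double bond. C3-C5 drops to a single bond, and C8-C4 drops to a single bond. The transition state of this step has the reacting atoms in a ring of six atoms, boat-shaped, with the amide carbonyl group s-trans to the reacting C8-C4 double bond.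

The product `[CH2:9]=[CH:5][C@H:3](C)[C@@H:4]([CH:8]=[CH2:6])C(N)=O` is again an open-chain amide, now with a branched skeleton. C3 keeps the methyl group and bears a vinyl group made up of C5 and C9, with C9 as its terminal methylene. C4 keeps the amide group and bears a second vinyl group made up of C8 and C6, with C6 as its terminal methylene. Each of C3 and C4 carries one hydrogen and is a stereocentre, so the methyl group and the amide group stand on two neighbouring stereocentres.

A card of this reaction's class is counted over 34 reactions that we have computed ourselves, each with a path that joins its two ends; each is, as drawn, a Cope rearrangement; all of them are computed here along the path that passes through a boat-shaped saddle point, and start from a 1,6-disubstituted 1,5-diene. A barrier counts from the minimum at the reactant end of the path; all energies are electronic, at ωB97M-V/def2-TZVP//B3LYP-D3(BJ)/def2-SVP in the gas phase. On the card the middle eight tenths of the barriers run from 45.8 kcal/mol to 49.7 kcal/mol, around a median of 47.8 kcal/mol. The card's test on itself: each member is left out in turn and given the median of the others; the mean absolute error is 1.5 kcal/mol, and 68% of the estimates lie within two kcal/mol. Made without this reaction, the estimate is 48.0 kcal/mol. Its calculated barrier is 45.8 kcal/mol. That lies at the lower edge of the span of the card's middle eight tenths. The estimate came out 2.2 kcal/mol too high, a miss larger than the card's mean error of 1.5 kcal/mol. At the saddle point, for C3-C4 the card's middle eight tenths run from 2.28 Å to 2.35 Å, the card's estimate is 2.31 Å, the calculated length 2.31 Å; for C9-C6 the card's middle eight tenths run from 2.31 Å to 2.44 Å, the card's estimate is 2.38 Å, the calculated length 2.37 Å. As judged by how far its bonds have changed, the saddle point is central.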